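Start with what you can read off the drawing. In `C[C:5](=[O:6])/[CH:2]=[CH:1]/C(F)(F)F`, C5 carries a methyl group and is double-bonded to O6. Next to it stands C2, doubly bonded to C1, and the trifluoromethyl group sits on C1. In `CO/[CH:3]=[CH:8]\C`, C3 carries the methoxy group, C8 carries a methyl group, and a double bond joins the two carbons.

Here is the step as drawn: `C[C:5](=[O:6])/[CH:2]=[CH:1]/C(F)(F)F.CO/[CH:3]=[CH:8]\C>>CO[C@@H:3]1[O:6][C:5](C)=[CH:2][C@@H:1](C(F)(F)F)[C@@H:8]1C`

As drawn, from left to right, this step is a hetero-Diels-Alder reaction of a heterodiene with an alkene.

You can see which bonds are new: C1-C8 forms, and O6-C3 forms. C2-C5 rises to a double bond. C1-C2 drops to a single bond, C5-O6 drops to a single bond, and C8-C3 drops to a single bond.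

What would a forecaster make of these groups? The forecaster reasoned that the trifluoromethyl group and the carbonyl group would make the heterodiene strongly electron-poor. It reasoned that the methoxy group would make the alkene strongly electron-rich. C1 should be the most electrophilic carbon and C8 the nucleophilic one. The forecaster expected C1-C8 to form first, with O6-C3 forming late, since the methoxy group should stabilize the positive charge developing at C3. It thought that a small frontier orbital gap would keep the barrier modest. The forecaster judged that this exothermic, polarized reaction would have an early transition state. It also expected a single stage with no hidden intermediate.

Now you follow the path. Here the level is B3LYP-D3(BJ)/def2-SVP in the gas phase, energies are told in electronic energy and a barrier is measured from the complex of the two partners, save where something else is named. This step's numbers are for its exo transition state. By bond order is meant the Wiberg bond order in the IAO basis, by charge the IAO charge.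

Look at C1-C8 and O6-C3 on the climb: once 24% of the stretch of the path in which the bonds change lies behind, the electronic energy at B3LYP-D3(BJ)/def2-SVP in the gas phase has come to 16.4 kcal/mol above the complex of the two partners; C1-C8 measures 2.34 Å (bond order 0.21), O6-C3 measures 2.46 Å (0.09).

Where does the transition state lie? The transition state lies at 42% of the stretch of the path in which the bonds change.

The blind forecast that the transition state would be early holds: judged by how far the bond changes have come at the transition state, 35% on average (under 40% early, over 60% late), the transition state is early; the per cent of the stretch says where it lies on the way, which is another measure.

How high is it? The calculation gives a barrier of 25.1 kcal/mol at ωB97M-V/def2-TZVP//B3LYP-D3(BJ)/def2-SVP in the gas phase, in electronic energy, above the complex of the two partners. Right beside it stands a barrier of 19.9 kcal/mol at B3LYP-D3(BJ)/def2-SVP in the gas phase, in electronic energy, above the complex of the two partners. The blind forecast of 15.0 kcal/mol for the barrier in electronic energy above the complex of the two partners at B3LYP-D3(BJ)/def2-SVP in the gas phase was 4.9 kcal/mol too low.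

Do the two new bonds change together or one after the other? The blind forecast that C1-C8 would change before O6-C3 along the path holds: along the path O6-C3 lags behind C1-C8. C1-C8 reaches half of its change at 42% of the stretch of the path in which the bonds change, and O6-C3 reaches half of its change at 65% of that stretch.

And how many stages does the path have? The blind forecast that the path would run in one stage holds: the path has a single stage.

Look again at C1-C8 and O6-C3: once 97% of the stretch of the path in which the bonds change lies behind, the electronic energy at B3LYP-D3(BJ)/def2-SVP in the gas phase has come to 14.0 kcal/mol below the complex of the two partners; C1-C8 measures 1.56 Å (bond order 0.96), O6-C3 measures 1.57 Å (0.81).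

The point at 97% of that stretch is not the path's end: its energy stands 17.0 kcal/mol above the minimum at the product end of the path. For the whole step the calculation reports a reaction energy of -31.0 kcal/mol at B3LYP-D3(BJ)/def2-SVP in the gas phase, in electronic energy, between the minima at the two ends of the path.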